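A: Start with what the forecaster could see: the open chain `C/[C:3](O)=[C:7](N)\[C:8](O)=[CH:6]/N`, the ring `C[C@@:3]1(O)[C:7](N)=[C:8](O)[C@@H:6]1N`, the list of bonds that change, and the method. It saw no energy, no distance and no bond order.

B: And what do the drawings alone say?

A: The chain runs from C3 through C7 and C8 to C6. C3 carries a methyl group and a hydroxyl group, C7 an amino group, C8 a hydroxyl group, C6 an amino group. In the product the C3-C6 bond forms, so a ring of four carbon atoms closes. C7-C3 drops to a single bond, C8-C6 drops to a single bond, and C8-C7 rises to a double bond.

B: How did the forecaster get from there to a barrier?

A: The forecaster reasoned that the lone pairs of the oxygen and nitrogen groups would stabilize the open conjugated chain. It reasoned that the groups on C3 and C6 would end on saturated carbons and should give up that conjugation in the ring. The forecaster expected the closure to cost energy, and it expected the transition state to pay for twisting the two ends out of conjugation. The forecaster thought that the unsubstituted parent would already close with difficulty, and it guessed that this substitution should add somewhat to that.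

B: And the geometry?

A: The forecaster argued that an energy-consuming step should have a transition state resembling the ring. It expected the two ends to be already rotated and the new contact to be inside the nonbonded range but still short of a single bond.

B: Then the calculation. What are the conventions?

A: For the energies, barriers are counted from the minimum at the reactant end of the path; unless something else is named they are given in electronic energy, in the gas phase, at M06-2X/def2-TZVP//B3LYP-D3(BJ)/def2-SVP. For the electronic structure, by bond order is meant the Wiberg bond order in the IAO basis, by charge the IAO charge, at B3LYP-D3(BJ)/def2-SVP.

B: Begin with the geometry of the saddle point.

A: The calculation gives C3-C6 at 2.25 Å at the transition state, with a C3-C6 bond order of 0.42. The closed ring shows C3-C6 at 1.60 Å at the product end of the path.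

B: How do the other three bonds stand there?

A: The calculation gives a C8-C6 bond order of 1.25 at the transition state, a C8-C7 bond order of 1.44 and a C7-C3 bond order of 1.22. As for the course of the path, along the path the bonds change in one stage.

B: How far along is the new bond?

A: By the calculation, C3-C6 has made 44% of its change in bond order at the transition state.

B: Now the energies.

A: The calculation gives a barrier of 43.7 kcal/mol in electronic energy above the minimum at the reactant end of the path at M06-2X/def2-TZVP//B3LYP-D3(BJ)/def2-SVP in the gas phase. For the ring against the chain it gives a reaction energy of 8.2 kcal/mol in electronic energy between the minima at the two ends of the path at M06-2X/def2-TZVP//B3LYP-D3(BJ)/def2-SVP in the gas phase.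

B: Go through the guesses one at a time.

A: On the height: the blind forecast of 44.0 kcal/mol for the barrier in electronic energy above the minimum at the reactant end of the path at M06-2X/def2-TZVP//B3LYP-D3(BJ)/def2-SVP in the gas phase came out 0.3 kcal/mol too high, which counts as a hit.

B: On the distance?

A: There, the blind forecast of 2.15 Å for C3-C6 at the transition state came out 0.10 Å too short, which counts as a hit.

B: And on the place along the path?

A: On that point, the blind forecast that the transition state would be late does not hold: the transition state is central.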